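One bond has to be made and one broken in the reaction `C[CH2:6]/[C:9](=[CH:5]\C(=O)O)[NH2:8]>>C[CH2:6][CH:5](C(=O)O)[C-:9]=[NH2+:8]`: C6-C5 forms and C6-C9 breaks. Its class: steps of two public data sets, computed anew, in which bonds between the same elements form, break and change their order in the same pattern.

What is the reactant? It is the open-chain carboxylic acid `C[CH2:6]/[C:9]([NH2:8])=[CH:5]\C(=O)O`, with five carbons in its main chain and one nitrogen. A double bond joins C9 to C5, and the amino nitrogen N8 stands on C9, so the molecule is an enamine. It contains no ring.

What sits at the reacting atoms? C9 carries N8, C6 and C5, and it bears no hydrogen. C5 carries one hydrogen and the carboxylic acid group. C6 is a methylene carbon that bears the methyl group at the end of the chain, so C6 and that methyl make up an ethyl group on C9. N8 bears two hydrogens.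

What changes hands? The ethyl group passes from C9 to its neighbour C5, attached through C6 all the while: C6-C9 breaks and C6-C5 forms. In the same step, C9-C5 drops to a single bond and C9-N8 rises to a double bond. The hydrogens stay on their atoms, and the carboxylic acid group takes no part in the bond changes.

What is new in the product `C[CH2:6][CH:5]([C-:9]=[NH2+:8])C(=O)O`? C5 now bears four different groups: ethyl, hydrogen, carboxylic acid and C9. C9 is left with two neighbours and a formal negative charge, and N8 has a formal positive charge, so the molecule stays neutral overall.

What shape do the reacting atoms take at the saddle point? Three of the four labelled atoms form a ring there, and a bond that changes lies outside it.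

How high is the barrier of this step?

Barriers from the minimum at the reactant end of the path, in electronic energy, in the gas phase, on geometries optimised at B3LYP-D3(BJ)/def2-SVP. This step's barrier is 87.0 kcal/mol at B3LYP/def2-SVP and 86.9 kcal/mol at B3LYP-D3(BJ)/def2-SVP: it moves by -0.1 kcal/mol. Of its class 116 steps are computed alike: for them that move has a median of -0.1 kcal/mol, and eight of ten lie between -0.6 kcal/mol and +0.3 kcal/mol: this step lies inside that span. A small median move, -0.1 kcal/mol: what counts on a next step of this class computed alike is the allowance, 0.5 kcal/mol around the barrier at B3LYP/def2-SVP with the median added: it held in eight of ten or more of these steps. For this step the sum is 86.9 kcal/mol and the barrier at B3LYP-D3(BJ)/def2-SVP 86.9 kcal/mol: 0.0 kcal/mol apart, within the allowance; taken as it is, the barrier at B3LYP/def2-SVP misses that at B3LYP-D3(BJ)/def2-SVP by 0.1 kcal/mol; this step is itself among the 116 steps counted.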